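Start with `CS/[CH:7]=[CH:1]/[C:4](C)=[CH2:9]`. C7, at one end of the diene, carries a methylthio group, C4 carries a methyl group, and C9 next to it is a bare methylene end. The partner is `C[C:5]#[C:3]C#N`, where C3 carries the cyano group and C5 a methyl group. The whole step as drawn is `CS/[CH:7]=[CH:1]/[C:4](C)=[CH2:9].C[C:5]#[C:3]C#N>>CS[C@H:7]1[CH:1]=[C:4](C)[CH2:9][C:5](C)=[C:3]1C#N`.

As drawn, from left to right, this step is a Diels-Alder reaction with an alkyne as the dienophile.

C7-C3 and C9-C5 form as new bonds. C1-C7 and C9-C4 drop to single bonds, C3-C5 drops from a triple to a double bond, and C4-C1 rises to a double bond. The drawn product holds a ring of six atoms.

The forecaster mistakenly reasoned that the sulfur would enrich the C7 end of the diene and that the cyano group would make C3 the electrophilic alkyne carbon, when in fact the enriched end is C9 and the electrophilic alkyne carbon is C5. It argued that the supposed match of C7 with C3 should help the reaction along. The forecaster expected the methyl group on C5 to blunt that help. It also reasoned that the diene would have to adopt the less favored s-cis shape and that bending a linear alkyne carbon should cost energy. The forecaster judged that a figure for the barrier should come from weighing the match against these costs. For the reaction energy, the forecaster reasoned that trading two pi bonds for two carbon-carbon single bonds should release energy. It thought the weak second pi bond of the triple bond should add to that gain, and it expected the sulfur's lost conjugation to be a small cost.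

For the energies that now come, the level is ωB97M-V/def2-TZVP//B3LYP-D3(BJ)/def2-SVP in the gas phase, the energies are given in electronic energy and a barrier is counted from the separated molecules, unless something else is named. The calculation finds a 20.8 kcal/mol barrier in electronic energy above the separated molecules at ωB97M-V/def2-TZVP//B3LYP-D3(BJ)/def2-SVP in the gas phase. The blind forecast of 21.0 kcal/mol for the barrier in electronic energy above the separated molecules at ωB97M-V/def2-TZVP//B3LYP-D3(BJ)/def2-SVP in the gas phase proved 0.2 kcal/mol too high, which counts as a hit.

The two molecules can also start as a complex, and that start carries a 25.1 kcal/mol barrier in electronic energy above the complex of the two partners at ωB97M-V/def2-TZVP//B3LYP-D3(BJ)/def2-SVP in the gas phase. The level used for the geometries has its own gap between the two starting points. There, counted from the complex of the two partners the barrier in electronic energy at B3LYP-D3(BJ)/def2-SVP in the gas phase is 5.9 kcal/mol higher than counted from the separated molecules. The depth of the complex is no sharp number here: in a double-zeta basis close partners borrow each other's basis functions, and that lowers both the complex and the transition state by a few kcal/mol against the separated molecules.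

Now for the level of theory. Side by side, on the geometries optimised at B3LYP-D3(BJ)/def2-SVP, the saddle point's and those of the minima on both sides, the barrier in electronic energy above the separated molecules in the gas phase comes to 12.2 kcal/mol at B3LYP-D3(BJ)/def2-SVP, 17.7 kcal/mol at ωB97X-D/def2-SVP, 20.8 kcal/mol at ωB97X-D/def2-TZVP and 20.8 kcal/mol at ωB97M-V/def2-TZVP. Read as a shift, with B3LYP-D3(BJ)/def2-SVP as the reference, ωB97X-D/def2-SVP//B3LYP-D3(BJ)/def2-SVP gives a barrier, counted from the separated molecules, that is 5.5 kcal/mol higher, in electronic energy in the gas phase. Likewise, with B3LYP-D3(BJ)/def2-SVP as the reference, ωB97X-D/def2-TZVP//B3LYP-D3(BJ)/def2-SVP gives a barrier, counted from the separated molecules, that is 8.6 kcal/mol higher, in electronic energy in the gas phase.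

Solvent comes last: going from the gas phase to a conductor-like polarizable continuum model of acetonitrile at B3LYP-D3(BJ)/def2-SVP, in electronic energy, moves the barrier, counted from the separated molecules, by 0.2 kcal/mol: the two values count as about the same. Next, going from the gas phase to the SMD (solvation model based on density) continuum model of acetonitrile at B3LYP-D3(BJ)/def2-SVP, in electronic energy, moves the barrier, counted from the separated molecules, by 0.4 kcal/mol: the two values count as about the same. Then, going from the gas phase to a conductor-like polarizable continuum model of toluene at B3LYP-D3(BJ)/def2-SVP, in electronic energy, moves the barrier, counted from the separated molecules, by 0.0 kcal/mol: the two values count as about the same. Finally, going from the gas phase to the SMD (solvation model based on density) continuum model of toluene at B3LYP-D3(BJ)/def2-SVP, in electronic energy, moves the barrier, counted from the separated molecules, by 0.5 kcal/mol: the two values count as about the same.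

The path ends in a -58.3 kcal/mol reaction energy in electronic energy between the minima at the two ends of the path at B3LYP-D3(BJ)/def2-SVP in the gas phase. The step has a -60.6 kcal/mol reaction energy in electronic energy between the minima at the two ends of the path at ωB97M-V/def2-TZVP//B3LYP-D3(BJ)/def2-SVP in the gas phase. The two sides show a -64.9 kcal/mol reaction energy in electronic energy between the separate, relaxed molecules of the two sides at ωB97M-V/def2-TZVP//B3LYP-D3(BJ)/def2-SVP in the gas phase. The blind forecast of -48.0 kcal/mol for the reaction energy in electronic energy between the separate, relaxed molecules of the two sides at ωB97M-V/def2-TZVP//B3LYP-D3(BJ)/def2-SVP in the gas phase proved 16.9 kcal/mol too high.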